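`CC(C)(C)OC(=O)[C:3]1=[CH:7][CH2:9][CH2:1]1`

A tert-butyl ester group sits on C3, one of the two alkene carbons of the four-membered ring, in the step `CC(C)(C)OC(=O)[C:3]1=[CH:7][CH2:9][CH2:1]1>>CC(C)(C)OC(=O)[C:3]([CH:7]=[CH2:9])=[CH2:1]`. The step drawn here, read from left to right, is an electrocyclic ring opening of a cyclobutene. The reactant has four ring carbons, which run C3, C7, C9 and C1 around the ring, with C1 joined back to C3. C3 and C7 are linked by the ring's double bond. C3 carries the ester group through the carbonyl carbon and bears no hydrogen. C7, its neighbour in the ring, bears one hydrogen and no other substituent. C9 and C1 are both methylene carbons with two hydrogens each, and the single bond C9-C1 links them. The carbonyl carbon of the ester group carries the carbonyl oxygen and a second oxygen, and that second oxygen leads to the tert-butyl group, whose central carbon bears three methyl groups. None of the atoms of the ester group is labelled, and its bonds stand as drawn on both sides of the arrow. The changes lie on the four ring bonds. C9-C1 breaks. C7-C3 drops to a single bond. C9-C7 rises to a double bond. C3-C1 rises to a double bond. No hydrogen moves from one carbon to another. The product is an open-chain diene with the ester group on C3, and each of its two double bonds ends in a methylene carbon, C1 on C3 and C9 on C7.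

Geometries from B3LYP-D3(BJ)/def2-SVP; on them electronic energies in the gas phase, barriers from the reactant at its lowest located minimum. 34.4 kcal/mol at B3LYP-D3(BJ)/def2-SVP, 32.4 kcal/mol at B3LYP-D3(BJ)/def2-TZVP: this step's barrier moves by -2.0 kcal/mol between the two. For that change the class's median is -2.1 kcal/mol over 208 steps computed alike; eight of ten lie between -2.4 kcal/mol and -1.6 kcal/mol; this step lies inside that span. What to allow for on a next step of this class computed alike: 0.5 kcal/mol around the barrier at B3LYP-D3(BJ)/def2-SVP with the class's median added, as in eight of ten or more of these steps. For this step the sum is 32.3 kcal/mol and the barrier at B3LYP-D3(BJ)/def2-TZVP 32.4 kcal/mol: 0.1 kcal/mol apart, within the allowance.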